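We draw the reaction on the board: `[nH]1c(ccn(c1=O)[C@@H]1O[C@H](CO)[C@@H](O)[C@@]1(C#C)[OH:2])=O.C1CCN(c2cc[n+:6](cc2)[C:7](=O)C(C)C)C1.[O-:8]C(=O)C(C)C>>c1(=O)[nH]c(n(cc1)[C@@H]1O[C@@H]([C@@H](O)[C@@]1(C#C)[O:2][C:7](C(C)C)=O)CO)=O.[OH:8]C(C(C)C)=O.c1(cc[n:6]cc1)N1CCCC1`. The substrate carries a hydroxyl group, O2-H2, on a ring carbon that also bears the ethynyl group. Beside it stands the isobutyryl pyrrolidinopyridinium, with the carbonyl carbon C7 bonded to the ring nitrogen N6, and N6 carries the formal positive charge. The isobutyrate carries its formal negative charge on O8. Comparing the two sides of the arrow, we see that O2-C7 forms and H2-O8 forms, while C7-N6 breaks and O2-H2 breaks. In the products O2 belongs to an ester group and N6 is a neutral ring nitrogen.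

What happens here is an acyl transfer from an acyl pyridinium ion to an alcohol, with a carboxylate taking the proton.

Let us hear the forecast before we look at anything computed. The forecaster saw the drawings, the changing bonds, the method and the questions, and no number. The forecaster pictured a tight ion pair in the gas phase. It expected O8 to act as a general base toward H2. The forecaster reasoned that the proton should move only as O2 bonds to C7, since that developing bond should make O2 far more acidic. It expected a clearly stretched O2-H2 bond at the transition state, with H2 somewhat past the middle of its transfer. The forecaster thought the pyrrolidino group should strengthen the bond from C7 to N6 a little. It expected the pyridine to remain a good leaving group all the same. The forecaster reasoned that most cleavage of C7-N6 should come after the barrier, with a limited lengthening at the transition state. The forecaster judged that the tertiary carbinol centre and the isobutyryl branch should add to the barrier. It expected the ethynyl group and the ring oxygens to lower the nucleophilicity of O2 slightly. The forecaster reasoned that the lost ion-pair attraction should add to the barrier as well.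

Now we turn to the computed structures. The origin of both geometries and energies is OrbMol v2, a neural network potential. The potential was fitted to ωB97M-V/def2-TZVPD. A small network taught on like steps at the potential's target DFT level adjusted the electronic energies and left the geometries unchanged. The scale is gas-phase electronic energy, from the reactant-side minimum; in that minimum the molecules lie together as a single complex.

For this step we have a barrier of 16.0 kcal/mol. The blind guess of 14.0 kcal/mol for the barrier turned out 2.0 kcal/mol too low. The same calculation places a 2.5 kcal/mol reaction energy from one end of the path to the other, the products staying together as one complex on the step. The barrier is counted from a single conformer and arrangement of the partners, and a lower one is not ruled out.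

Now the bonds. The Wiberg bond orders were computed with GFN2-xTB. The bond between O2 and C7 shows O2-C7 of length 1.99 Å at the saddle and O2-C7 with a bond order of 0.32. The ester group has O2-C7 at 1.38 Å at the product end of the path. The bond between H2 and O8 shows H2-O8 of length 1.05 Å in the transition state and H2-O8 with a bond order of 0.66. The acid among the products has H2-O8 measuring 0.98 Å at the end of the path.

The bond to the pyridine nitrogen comes next, with C7-N6 with a bond order of 0.81 in the transition state. Its lengths are a C7-N6 distance of 1.45 Å at the reactant end and a C7-N6 distance of 1.53 Å at the saddle point. The guess of 1.70 Å for C7-N6 came out 0.17 Å too long.

The hydroxyl group of the substrate remains, with O2-H2 with a bond order of 0.17. Here the computation yields O2-H2 measuring 1.00 Å in the path's first minimum and an O2-H2 distance of 1.46 Å at the saddle. The forecast of 1.30 Å for O2-H2 was 0.16 Å too short. Electronic energies include no zero-point energy, and a hydrogen moves in this step. Not drawn is a hydrogen bond at all three points, from a hydroxyl hydrogen that stays on its atom to O8. At the end of this path the pyridine has left the carbon; a shallow tetrahedral adduct on the way is not ruled out at the reference level.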